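Let us begin with what the forecaster could see: the structures as drawn and the bonds that change. It could see no number of the calculation. We put the reaction on the board as drawn: `O(CC(F)(F)F)[C@@]([O-:10])(c1c(-c2ccccc2)noc1-c1ccccc1)[NH2+:1]CCC.[nH:8]1cccc[c:9]1=[O:3]>>FC(F)(CO[C@@]([OH:10])(c1c(noc1-c1ccccc1)-c1ccccc1)[NH:1]CCC)F.[OH:3][c:9]1cccc[n:8]1`

The change drawn is a proton relay by way of 2-pyridone that turns a zwitterionic tetrahedral adduct into the neutral form.

Let us read the drawing. In the substrate, N1 carries a formal positive charge and O10 a formal negative charge, and both are attached to the same tetrahedral carbon. In the pyridone, H8 stands on the ring nitrogen N8, and O3 is double-bonded to C9, the ring neighbour of N8. Two bonds break, N1-H1 and N8-H8, and two form, O10-H8 and H1-O3.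

Now we retell the forecast. The forecaster pictured the pyridone giving H8 to O10 and taking up H1 on O3. It reasoned that undoing the charge separation would supply a very large driving force. It expected the change of the pyridone to its hydroxy form to pay back part of that. The forecaster judged the reactant side to be a shallow minimum resting on charge separation. It reasoned from these points to its figure for the barrier. The forecaster expected H8 to move first because that transfer neutralises the alkoxide. H8 should sit almost on O10 in the transition state, only slightly beyond a normal hydroxyl bond. H1 should be less advanced, with O3 pulling it from N1. The forecaster expected N1-H1 to be stretched well beyond its normal length, with the proton nearing the midpoint.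

Now we turn to the calculation.

Behind both energies and geometries stands OrbMol v2, a neural network potential. Barriers start from the path's first minimum, as gas-phase electronic energy; at the reactant end the molecules lie together as a single complex.

How high is the step? The climb comes out as a 6.1 kcal/mol barrier, and the blind guess of 3.0 kcal/mol for the barrier ended up 3.1 kcal/mol too low. The overall balance of the step is a -1.3 kcal/mol reaction energy, between the minima at either end, the products staying together as one complex. At this level and between these minima, the net driving force is smaller than the forecaster's reasoning suggested. Only one starting arrangement and conformer of the partners was followed.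

Next we look at the bonds themselves. The Wiberg bond orders are those of GFN2-xTB. On the board for H8 we write a bond order of 0.42 for N8-H8 at the saddle and a bond order of 0.44 for O10-H8. For H1 we write a bond order of 0.53 for N1-H1 and a bond order of 0.35 for H1-O3. The pyridone ring contributes a bond order of 1.33 for O3-C9.

Then come the distances. Around O3 we have H1-O3 at 1.00 Å at the product end and an H1-O3 distance of 1.29 Å at the saddle point. Around O10 we have O10-H8 of length 1.00 Å at the product end and an O10-H8 distance of 1.20 Å at the saddle point. The guess of 1.07 Å for O10-H8 turned out 0.13 Å too short. Setting the two oxygens side by side, H1-O3 at the saddle point, 1.29 Å, is longer than O10-H8, 1.20 Å.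

That leaves the two nitrogens. Around N8 we find N8-H8 measuring 1.04 Å at the reactant end of the path and an N8-H8 distance of 1.29 Å at the transition state. Around N1 we find N1-H1 at 1.05 Å in the path's first minimum and an N1-H1 distance of 1.21 Å at the saddle point. For the proton on N1, the guess of 1.20 Å for N1-H1 proved 0.01 Å too short. The potential approximates ωB97M-V/def2-TZVPD. To match DFT on like steps, the energy of the saddle point was lowered by three tenths of a kcal/mol. Electronic energies hold no zero-point energy, while a hydrogen moves in this step.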